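The case pairs two small molecules, `[CH2:7]=[N+:9]=[N-:4]` and `C1[CH:5]=[CH:8]1`, and gives the bicyclic product `C1[C@H:5]2[CH2:7][N:9]=[N:4][C@@H:8]12`. The drawn structures already say a good deal. In the three-atom partner, C7 is a terminal methylene carbon that carries two hydrogens and is doubly bonded to N9. N9 bears the formal positive charge and sits in the middle of the chain. N4 is the other terminus, bears the formal negative charge and has no substituent at all. In the three-membered carbocycle, C5 and C8 are the two doubly bonded ring carbons. Each carries one hydrogen, and both are attached to the same unlabelled methylene carbon, which closes the small ring. No other group stands on or next to a reacting atom.

Two new bonds are needed to reach the product. C7-C5 forms at the carbon end of the chain, and N4-C8 forms at the nitrogen end. C7-N9 drops to a single bond, and C5-C8 drops to a single bond as well, while the three-membered ring itself is kept and ends up fused to the new heterocycle. The reacting atoms C7, N9, N4, C8 and C5 thus make up a ring of five atoms at the transition state.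

The drawing leaves several things open. Where on the path does the transition state lie? How long are the two new contacts there, and how high is the energy? Do the bond changes come in one stage or in several? What do the two new bonds look like on the product side of the summit?

Two conventions have to be fixed for what comes next: bond orders are Wiberg bond orders in the IAO basis, and energies are given in electronic energy at B3LYP-D3(BJ)/def2-SVP in the gas phase, unless something else is named, and a barrier is counted from the complex of the two partners.

The number of stages is the simplest matter to settle: along the path the bonds change in one stage. On the location of the summit, the calculation gives that the transition state lies at 27% of the stretch of the path in which the bonds change, and judged by how far the bond changes have come, the transition state is early.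

A point right beside the summit lets the two forming contacts be inspected, each with its length and its bond order. The calculation gives that at 26% of the stretch of the path in which the bonds change the electronic energy at B3LYP-D3(BJ)/def2-SVP in the gas phase is 10.1 kcal/mol above the complex of the two partners, with C7-C5 at 2.30 Å (bond order 0.27), N4-C8 at 2.44 Å (0.21).

The height of the climb itself comes out as a barrier of 10.2 kcal/mol in electronic energy above the complex of the two partners at B3LYP-D3(BJ)/def2-SVP in the gas phase. A single-point treatment on the same geometry gives a barrier of 12.3 kcal/mol in electronic energy above the complex of the two partners at ωB97M-V/def2-TZVP//B3LYP-D3(BJ)/def2-SVP in the gas phase.

How each new bond passes its own midpoint is a separate matter, and the calculation treats the two individually: C7-C5 is half changed at 40% of the stretch of the path in which the bonds change, and N4-C8 is half changed at 50% of that stretch.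

What remains is the product side of the path. The things to look at there are again the two distances across the closing five-membered ring, their bond orders, and the energy relative to the starting complex. The calculation gives that at 74% of the stretch of the path in which the bonds change the electronic energy at B3LYP-D3(BJ)/def2-SVP in the gas phase is -29.0 kcal/mol above the complex of the two partners, with C7-C5 at 1.64 Å (bond order 0.93), N4-C8 at 1.99 Å (0.73).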